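I read the drawing before anything else. The reactant is `C[CH:8]([C:3](O)=[O:2])[CH:6](O)[OH:4]`. C8 carries a methyl group, the acid carbon C3 and the carbon C6. C3 bears a hydroxyl group and the carbonyl oxygen O2. C6 bears two hydroxyl groups, and one of them is O4 with its hydrogen H4. The products are `O[CH:6]=[O:4]` and `C[CH:8]=[C:3](O)[OH:2]`.

Now I list the bonds. O4-H4 breaks. O2-H4 forms. C6-C8 breaks, so the molecule gives two products. C6-O4 rises to a double bond. C8-C3 rises to a double bond. C3-O2 drops to a single bond. I count the reacting atoms: O2, C3, C8, C6, O4, H4. They form a ring of six atoms at the transition state.

What would one expect from the structures alone? The forecaster reasoned that O2 is a reasonable base for H4. It expected O2-H4 to be short at the saddle point and C6-C8 only stretched, so the hydrogen transfer should be further along than the carbon-carbon cleavage there. The forecaster thought that the second hydroxyl group on C6 would help C6 to leave as part of a finished acid. It argued that breaking a strong carbon-carbon single bond should cost a good deal, and that the product with two hydroxyl groups on C3 should not be especially stable. The forecaster judged that the cyclic hydrogen transfer would keep the cost below that of a plain homolysis.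

The RGD1 data set gives the saddle point and the energies: electronic energies at B3LYP-D3/TZVP in the gas phase, each side as the set optimised it, each molecule on its own. Ours, on the set's geometries, are the bond orders (Wiberg, IAO basis) and the IAO charges, at B3LYP-D3(BJ)/def2-SVP. The set assigned the saddle point to this reaction with a trained classifier, and it reports no path followed from it at a DFT level.

I take the geometry next. How long are the three bonds? The optimised saddle point has 1.13 Å for O2-H4 and 1.30 Å for O4-H4 and 2.10 Å for C6-C8 at the transition state. On the new bond to hydrogen, the forecast of 1.20 Å for O2-H4 came out 0.07 Å too long, which counts as a hit. For the carbon-carbon gap: the forecast of 2.05 Å for C6-C8 came out 0.05 Å too short, which counts as a hit.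

How far has each bond come? I look at the hydrogen between its two oxygens: at the transition state, O2-H4 and O4-H4 are about equally far along. In shares of bond order, O2-H4 has made 57% of its change in bond order at the transition state, and C6-C8 has made 57% of its change in bond order. The blind forecast that O2-H4 would be further along than C6-C8 at the transition state stays open: the calculation does not settle it. Where the saddle point lies between the two sides is my next question: the saddle point is central.

Now the energies. The calculation finds a barrier above the reactant that comes to 36.0 kcal/mol. Regarding that height, the blind forecast of 38.0 kcal/mol for the barrier came out 2.0 kcal/mol too high, which counts as a hit. Comparing the two sides gives a reaction energy that comes to 33.2 kcal/mol. For the way back I am left with a reverse barrier of 2.8 kcal/mol above the separate products.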